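`Fc1ccccc1[C:4]#[N+:6][CH2-:5].CN(C)[C:1]#[N:8]`

Which of all these numbers is the barrier of this step?

The bonds to make are C4-C1 and C5-N8, in the step `Fc1ccccc1[C:4]#[N+:6][CH2-:5].CN(C)[C:1]#[N:8]>>CN(C)[C:1]1=[N:8][CH2:5][N:6]=[C:4]1c1ccccc1F`. As drawn, from left to right, this step is a 1,3-dipolar cycloaddition of a nitrile ylide to a cyano group. Two bonds form and none is drawn as breaking. C1-N8 and C4-N6 are drawn triple on the left and double on the right. The product holds a five-membered ring. The dimethylamino group stands on C1 and the fluorophenyl ring on C4.

How high is the climb from the separated molecules to the saddle point between these ends? How far does that height move with the kind of energy, with the level and with the medium? Every number that comes now belongs to one and the same saddle point, so take them one at a time.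

Energies are given in electronic energy at ωB97M-V/def2-TZVP//B3LYP-D3(BJ)/def2-SVP in the gas phase and a barrier is counted from the separated molecules, unless something else is named. In the calculation, the step has an 8.0 kcal/mol barrier at ωB97M-V/def2-TZVP//B3LYP-D3(BJ)/def2-SVP in the gas phase, in electronic energy, above the separated molecules.

Now walk through the kinds of energy, starting from that bare electronic value. Zero-point energy is the first thing to bring in, and the step then shows a 9.3 kcal/mol barrier at ωB97M-V/def2-TZVP//B3LYP-D3(BJ)/def2-SVP in the gas phase, in electronic energy with zero-point energy, above the separated molecules. The enthalpy of activation is the difference in enthalpy between the saddle point and the starting molecules, with vibrational and thermal terms counted in. For this step that quantity comes out as an 8.8 kcal/mol barrier at ωB97M-V/def2-TZVP//B3LYP-D3(BJ)/def2-SVP in the gas phase, in enthalpy, above the separated molecules. Free energy is the next kind, and it brings a 22.2 kcal/mol barrier at ωB97M-V/def2-TZVP//B3LYP-D3(BJ)/def2-SVP in the gas phase, in free energy (harmonic, 1 atm), above the separated molecules. The treatment of the low modes is the next choice, and the calculation has a 23.1 kcal/mol barrier at ωB97M-V/def2-TZVP//B3LYP-D3(BJ)/def2-SVP in the gas phase, in free energy (low modes after Grimme, 1 atm), above the separated molecules. The standard state comes last of the kinds. The harmonic treatment then gives a 20.3 kcal/mol barrier at ωB97M-V/def2-TZVP//B3LYP-D3(BJ)/def2-SVP in the gas phase, in free energy (harmonic, 1 M), above the separated molecules. The other treatment of the low modes then gives a 21.2 kcal/mol barrier at ωB97M-V/def2-TZVP//B3LYP-D3(BJ)/def2-SVP in the gas phase, in free energy (low modes after Grimme, 1 M), above the separated molecules.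

Now keep the structures and change the level. Level after level on the same structures (the saddle point and the minima on both sides, from B3LYP-D3(BJ)/def2-SVP), the barrier in electronic energy above the separated molecules in the gas phase reads 5.5 kcal/mol at B3LYP-D3(BJ)/def2-SVP, 8.2 kcal/mol at M06-2X/6-311+G(d,p), 9.2 kcal/mol at M06-2X/def2-TZVP, 6.4 kcal/mol at PBE0-D3(BJ)/def2-TZVP and 8.0 kcal/mol at ωB97M-V/def2-TZVP. Set against the geometry's own level, in electronic energy in the gas phase, the change from B3LYP-D3(BJ)/def2-SVP to M06-2X/6-311+G(d,p)//B3LYP-D3(BJ)/def2-SVP raises the barrier, counted from the separated molecules, by 2.7 kcal/mol. Likewise, in electronic energy in the gas phase, the change from B3LYP-D3(BJ)/def2-SVP to M06-2X/def2-TZVP//B3LYP-D3(BJ)/def2-SVP raises the barrier, counted from the separated molecules, by 3.7 kcal/mol. And in electronic energy in the gas phase, the change from B3LYP-D3(BJ)/def2-SVP to PBE0-D3(BJ)/def2-TZVP//B3LYP-D3(BJ)/def2-SVP moves the barrier, counted from the separated molecules, by 0.9 kcal/mol: the two values count as about the same.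

The medium is the last thing to vary. Going from the gas phase to a conductor-like polarizable continuum model of acetonitrile at B3LYP-D3(BJ)/def2-SVP, in electronic energy, raises the barrier, counted from the separated molecules, by 4.3 kcal/mol. Next, going from the gas phase to the SMD (solvation model based on density) continuum model of acetonitrile at B3LYP-D3(BJ)/def2-SVP, in electronic energy, raises the barrier, counted from the separated molecules, by 5.5 kcal/mol. Then going from the gas phase to a conductor-like polarizable continuum model of toluene at B3LYP-D3(BJ)/def2-SVP, in electronic energy, raises the barrier, counted from the separated molecules, by 2.3 kcal/mol. Finally, going from the gas phase to the SMD (solvation model based on density) continuum model of toluene at B3LYP-D3(BJ)/def2-SVP, in electronic energy, raises the barrier, counted from the separated molecules, by 3.9 kcal/mol.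

Where does the step lead? The path ends with a -57.0 kcal/mol reaction energy at B3LYP-D3(BJ)/def2-SVP in the gas phase, in electronic energy, between the minima at the two ends of the path. The step shows a -63.0 kcal/mol reaction energy at ωB97M-V/def2-TZVP//B3LYP-D3(BJ)/def2-SVP in the gas phase, in electronic energy, between the minima at the two ends of the path.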